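I start with what is drawn. The reactant is `O=[N+]([O-])[CH2:9]/[CH:1]=[CH:3]\[CH:5]=[CH2:4]`. C9 carries the nitro group and the hydrogen H9. C9 is bonded to C1. From C1 a chain runs through C3 and C5 out to C4, and C4 is a terminal methylene end. As drawn, C1-C3 is a double bond and C5-C4 is a double bond, with the single bond C3-C5 between them.

Now the product, `O=[N+]([O-])/[CH:9]=[CH:1]\[CH:3]=[CH:5]/[CH3:4]`. The former H9 sits on C4, which has become a methyl group. The nitro group still stands on C9. I go through the bonds one at a time. H9-C9 breaks. H9-C4 forms. C9-C1 rises to a double bond. C1-C3 drops to a single bond. C3-C5 rises to a double bond. C5-C4 drops to a single bond. That is one hydrogen moved from one end of a five-carbon chain to the other, and every carbon-carbon bond of the chain changes its type.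

What is open? Does all of this happen in a single pass over one top, or is there a stop on the way? Where on the path does the top lie? How does the hydrogen stand between C9 and C4 at that place? How high is the climb?

I need conventions before any number. On bond orders, the bond orders are of Wiberg's kind, in the IAO basis. On energies, energies are given in electronic energy at B3LYP-D3(BJ)/def2-SVP in the gas phase, unless something else is named, and a barrier is counted from the minimum at the reactant end of the path.

I take the shape of the path as my opening question, and the path runs in one stage. I note that and move on.

Next, the location of the top. In the calculation, the transition state lies at 47% of the stretch of the path in which the bonds change. Read by the bonds themselves, judged by how far the bond changes have come, the transition state is central.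

Now the hydrogen. It has one bond to give up and one to make, and I want to know how the two stand against each other at the saddle point. The computed bond orders say that at the transition state, H9-C9 and H9-C4 are about equally far along.

I want to see the atoms close to that place. What to look at is H9 and its two distances, one to the carbon with the nitro group and one to the methylene end. 50% into the stretch of the path in which the bonds change, the electronic energy at B3LYP-D3(BJ)/def2-SVP in the gas phase stands at 31.7 kcal/mol above the minimum at the reactant end of the path; H9-C4 is 1.35 Å long (bond order 0.54), H9-C9 is 1.51 Å long (0.37).

Then the height. For the climb itself the path has a barrier of 32.0 kcal/mol in electronic energy above the minimum at the reactant end of the path at B3LYP-D3(BJ)/def2-SVP in the gas phase. A single-point energy on the same geometries yields a barrier of 36.9 kcal/mol in electronic energy above the minimum at the reactant end of the path at ωB97M-V/def2-TZVP//B3LYP-D3(BJ)/def2-SVP in the gas phase.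

I carry on toward the product end. What to watch there is whether H9 keeps any tie to C9, and where the energy stands once C4 holds the hydrogen. 93% into the stretch of the path in which the bonds change, the electronic energy at B3LYP-D3(BJ)/def2-SVP in the gas phase stands at 16.1 kcal/mol above the minimum at the reactant end of the path; H9-C4 is 1.11 Å long (bond order 0.89), H9-C9 is 2.06 Å long (0.05).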